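The reactant `C=[C:5](O)[C:2](=O)[NH:8]C` is a secondary amide. Its carbonyl carbon C2 carries an oxygen, the nitrogen N8 and the alkene carbon C5. N8 bears a methyl group and the hydrogen H8. C5 bears a hydroxyl group and is doubly bonded to a terminal methylene group. The products are `C[N:8]=[C:2]=O`, in which N8 and C2 stay joined, and `C=[CH:5]O`, in which C5 now holds the former H8. The whole change reads `C=[C:5](O)[C:2](=O)[NH:8]C>>C[N:8]=[C:2]=O.C=[CH:5]O`.

Reading the two sides against each other gives the list of events. The bond C2-C5 breaks, and with it the molecule divides into two fragments. The bond N8-H8 breaks as well. The bond C5-H8 forms. The bond N8-C2, drawn single in the amide and double in the product, rises to a double bond. The atoms H8, N8, C2 and C5 are linked in a chain in the reactant, and the new bond joins the two ends of that chain, so the reacting atoms form a ring of four atoms at the transition state.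

Several things remain open once the structures have been read. Does the path run through one stage or through several? Where on the path does the transition state lie? How far have C2-C5 and C5-H8 each come at that point? How high is the barrier?

Two conventions come in ahead of the numbers. As to energies, what follows is electronic energy at B3LYP-D3(BJ)/def2-SVP in the gas phase wherever nothing else is named, with each barrier counted from the minimum at the reactant end of the path. As to bonding, bond orders are Wiberg bond orders in the IAO basis.

On the number of stages, the path has a single stage. The path can then be followed from the reactant end, with attention on the position of H8 between N8 and C5 and on the distance from C2 to C5. At a point on the reactant side, 22% into the stretch of the path in which the bonds change, the electronic energy at B3LYP-D3(BJ)/def2-SVP in the gas phase stands at 51.8 kcal/mol above the minimum at the reactant end of the path; C5-H8 is 1.73 Å long (bond order 0.07), N8-H8 is 1.09 Å long (0.76), C2-C5 is 1.80 Å long (0.71).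

The next thing to look for is the top of the profile. According to the calculation, the transition state lies at 40% of the stretch of the path in which the bonds change. In terms of bonding, judged by how far the bond changes have come, the transition state is central. For the carbon-carbon bond and the new bond to hydrogen, at the transition state, C2-C5 and C5-H8 are about equally far along. Each of the three bonds also has its own midpoint on the path: N8-H8 is half changed at 35% of the stretch of the path in which the bonds change, C2-C5 is half changed at 40% of that stretch, and C5-H8 is half changed at 41% of that stretch.

The height of the saddle point is the remaining question. The path's own profile has a barrier of 77.6 kcal/mol in electronic energy above the minimum at the reactant end of the path at B3LYP-D3(BJ)/def2-SVP in the gas phase. A single-point energy on the same geometries gives a barrier of 80.5 kcal/mol in electronic energy above the minimum at the reactant end of the path at ωB97M-V/def2-TZVP//B3LYP-D3(BJ)/def2-SVP in the gas phase.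

Beyond the saddle point the things to watch are the same three distances, now on the product side, where H8 belongs to C5 and the two fragments are drawing apart. There, 74% into the stretch of the path in which the bonds change, the electronic energy at B3LYP-D3(BJ)/def2-SVP in the gas phase stands at 56.8 kcal/mol above the minimum at the reactant end of the path; C5-H8 is 1.07 Å long (bond order 0.81), N8-H8 is 1.76 Å long (0.04), C2-C5 is 2.12 Å long (0.14).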